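On seeing `[H]/N=C(\C[CH:7]=O)[C:8](N)=[O:9]` beside `[H]/N=C1\CC(=O)OC1N`, the forecaster thought of a hydride handed from one carbonyl carbon to another while a ring closes.

What do the drawn structures themselves say? In the reactant H7 sits on the aldehyde carbon C7, and C8 is the amide carbon, doubly bonded to O9. In the product the former H7 sits on C8, and O9 bridges C8 and C7 inside a five-membered ring. The bond C7-H7 breaks. The bonds C8-H7 and C7-O9 are new bonds. The double bond C8-O9 drops to a single bond. The four reacting atoms C7, H7, C8 and O9 make up a four-membered ring at the saddle point.

How high did the forecaster think the barrier would be? The forecaster reasoned that the amide carbon should be a reluctant taker of hydride, because the nitrogen lone pair was thought to satisfy it electronically. It reasoned that giving up this amide stabilisation would cost energy, and that the new ester and the ring would repay only part of it. The forecaster argued that the tether should let the five-membered ring close easily, but that the hydrogen would have to move between two carbons that share no bond. With no acid or base at hand to polarise either carbonyl group, the forecaster expected a high barrier.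

What geometry did it picture? The forecaster expected the addition of oxygen to carbon to be only partly made at the transition state, because it thought that the hydrogen transfer would be the leading event. The forecaster pictured the hydrogen roughly equidistant from its two carbons, with the new bond to C8 expected to be about half made. From this balance the forecaster concluded that the transition state would be central.

Bond orders (Wiberg, IAO basis) and IAO charges are ours, at B3LYP-D3(BJ)/def2-SVP on the geometries of the RGD1 data set. The saddle point and the energies are that set's own: electronic energies at B3LYP-D3/TZVP in the gas phase, each side as the set optimised it. The set assigned the saddle point to this reaction with a trained classifier, and it reports no path followed from it at a DFT level.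

How do the changing bonds look at the saddle point? The calculation gives C8-H7 at 1.57 Å and C7-O9 at 1.67 Å and C7-H7 at 1.55 Å at the transition state. In bond orders it gives a C7-H7 bond order of 0.35, and the bond order of C7-O9 at the transition state, 0.58, is larger than that of C8-H7, 0.33. The carbonyl bond of the amide shows a C8-O9 bond order of 1.13 at the transition state.

How far has each bond come? On the hydrogen's two bonds: C7-H7 stands at 61% of its change in bond order, and C8-H7 stands at 37% of its change in bond order. On the ring-closing bond: C7-O9 stands at 50% of its change in bond order. Over all three, on average the three forming and breaking bonds stand at 49% of their change in bond order, and the calculation gives a synchronicity of 0.87 at the transition state.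

What charge does the shifting hydrogen carry? The calculation gives H7 with a charge of -0.09 e at the transition state, between C7 with a charge of 0.44 e and C8 with a charge of 0.36 e.

What are the energies? The calculation gives a barrier of 68.2 kcal/mol above the reactant. Between the two sides it gives a reaction energy of 1.5 kcal/mol. For the back reaction it gives a reverse barrier above the product that comes to 66.7 kcal/mol.

Now the verdicts, item by item. On the barrier: the blind forecast of 40.0 kcal/mol for the barrier was 28.2 kcal/mol too low. On the new bond to hydrogen: the blind forecast of 1.40 Å for C8-H7 at the transition state was 0.17 Å too short. On the ring-closing bond: the forecast of 1.90 Å for C7-O9 was 0.23 Å too long. On the position of the saddle point: the blind forecast that the transition state would be central holds: this is a central transition state.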